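I look at the drawing: `n1oc(C)c(c1)C(Nc1c([c:8]c(cc1)N(C[CH:3]=[CH2:9])C(=O)c1cc(cc(c1)C(F)(F)F)N1CCN(CC1)C)C)=O>>C(c1cc(C(F)(F)F)cc(c1)N1CCN(C)CC1)(N1c2[c:8]([C@H:3](C1)[CH2:9])c(C)c(cc2)NC(=O)c1cnoc1C)=O`. C8 is an aryl carbon that carries the radical. One ring neighbour bears the amide nitrogen, and the other bears a methyl group. That nitrogen also holds the allyl group. C3 is the internal alkene carbon of that group, and C9 is its methylene end. This is a five-membered ring closure by an aryl radical on an allyl group. C3-C8 forms. C9-C3 drops to a single bond. In the product the radical sits on C9.

What should the closure look like? The forecaster reasoned that aryl radicals are among the most reactive carbon radicals. It expected an early transition state with C3-C8 remaining long. The forecaster expected the short tether to pull the alkene toward the radical centre. The aryl ring would have to rotate around its bond to nitrogen, and that should cost some conjugation. The forecaster argued that freezing the rotations of the allyl chain would add an entropy penalty, so the free energy barrier should sit slightly above the electronic one.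

Now I commit to the geometry. On the alkene, I note C9-C3 of length 1.32 Å in the path's first minimum. The calculation then has C3-C8 of length 2.29 Å at the saddle, beside a C9-C3 length of 1.35 Å in the transition structure. The forecast of 2.32 Å for C3-C8 came out 0.03 Å too long. The finished ring shows a C3-C8 distance of 1.52 Å at the end of the path, beside a C9-C3 separation of 1.48 Å at the path's product end.

Energy comes next. Energies and coordinates were computed with the neural network potential OrbMol v2. I fix one convention here: energies are gas-phase free energy (298 K, 1 atm, Grimme's treatment of low modes), measured from the starting minimum. The climb comes out as a 2.8 kcal/mol barrier. On that height, the blind guess of 7.0 kcal/mol for the barrier proved 4.2 kcal/mol too high. For the balance of the step, I get a -31.8 kcal/mol reaction energy from one end of the path to the other. The path started from a single initial conformer. The potential mimics ωB97M-V with def2-TZVPD.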